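Student: What happens to the bonds in `O=[N+]([O-])c1cccc([C:1]#[CH:4])c1.C1CO[BH:6]O1>>O=[N+]([O-])c1cccc(/[CH:1]=[CH:4]/[B:6]2OCCO2)c1`, and how hard is the step?

Tutor: Let us begin with the frontier orbitals of the two molecules, and come to the bonds from there. Partner A is `[CH:4]#[C:1]c1cccc([N+](=O)[O-])c1`, which bears C1 and C4, and partner B is `[BH:6]1OCCO1`, which bears B6 and H6. The calculation places the HOMO of partner A at -7.2 eV at B3LYP-D3(BJ)/def2-SVP and the LUMO of partner A at -2.7 eV at B3LYP-D3(BJ)/def2-SVP. Across from them stand the HOMO of partner B at -7.8 eV at B3LYP-D3(BJ)/def2-SVP and the LUMO of partner B at 0.8 eV at B3LYP-D3(BJ)/def2-SVP. Which filled orbital lies closer to which empty one? The gap from the HOMO of partner B to the LUMO of partner A at B3LYP-D3(BJ)/def2-SVP, 5.1 eV, is smaller than the gap from the HOMO of partner A to the LUMO of partner B at B3LYP-D3(BJ)/def2-SVP, 8.0 eV.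

Now read the drawing from left to right. As drawn, from left to right, this step is a hydroboration of an alkyne by a free monomeric borane, boron and hydrogen adding to one side over four centres. C1 carries the ring with the nitro group, which stands meta to the alkyne, and C4 carries one hydrogen. B6 carries H6 and two ring oxygens. On the product side, C4-B6 is a new bond and C1-H6 is a new bond, while B6-H6 breaks. Do these changes happen in a single passage over one saddle point, and what shape does that saddle point take?

In the calculation, the path runs in one stage, through a saddle point with a single imaginary frequency of 660i cm-1. The optimised structure there has C4-B6 at 1.77 Å and C1-H6 at 1.70 Å and B6-H6 at 1.27 Å at the transition state. For comparison, the ends of the path give B6-H6 at 1.20 Å at the reactant end of the path, C4-B6 at 1.55 Å at the product end of the path and C1-H6 at 1.10 Å. Which atoms carry the motion across the saddle point? Here, of the stretching of the three forming and breaking bonds in the imaginary mode, C1-H6 makes up 81%.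

The next question needs a definition: by bond order is meant the Wiberg bond order in the IAO basis, by charge the IAO charge, at B3LYP-D3(BJ)/def2-SVP. How far has each bond come at the saddle point? C4-B6 stands at 51% of its change in bond order at the transition state, while C1-H6 stands at 17% of its change in bond order. Next, B6-H6 stands at 31% of its change in bond order. Of the two new bonds, the comparison is plain: at the transition state, C4-B6 is further along than C1-H6. Where does the saddle point lie between the two ends? On average the three forming and breaking bonds stand at 33% of their change in bond order at the transition state, and this is an early transition state.

Which partner gives electrons on the way there? Partner A has given up 0.20 e of charge at the transition state, and partner B has taken up 0.20 e of charge at the transition state. Within partner A, C1 holds -0.03 e on C1 at the reactant end of the path and then 0.11 e on C1 at the transition state.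

How high is the climb? Before any energy, one convention: here the level is PBE0-D3(BJ)/def2-TZVP//B3LYP-D3(BJ)/def2-SVP in the gas phase, energies are told in enthalpy and a barrier is measured from the separated molecules, save where something else is named. The calculation arrives at a barrier of 30.4 kcal/mol above the separated molecules, in enthalpy at PBE0-D3(BJ)/def2-TZVP//B3LYP-D3(BJ)/def2-SVP in the gas phase. What does it cost to bend each partner into shape, and what do the bent partners get back from each other? The 9.8 kcal/mol of electronic energy to distort partner A, the 26.3 kcal/mol of electronic energy to distort partner B and the electronic interaction energy of -2.6 kcal/mol between them add up to the barrier of 33.5 kcal/mol in electronic energy above the separated molecules at B3LYP-D3(BJ)/def2-SVP in the gas phase. Does a surrounding medium change the height? Going from the gas phase to the SMD (solvation model based on density) continuum model of acetonitrile at B3LYP-D3(BJ)/def2-SVP, in electronic energy, moves the barrier, counted from the separated molecules, by 0.7 kcal/mol: the two values count as about the same. And where does the step end? The path closes with a reaction energy that comes to -51.8 kcal/mol between the separate, relaxed molecules of the two sides, in enthalpy at PBE0-D3(BJ)/def2-TZVP//B3LYP-D3(BJ)/def2-SVP in the gas phase.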